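Start with what is drawn. The enone `C[C:6](=[CH2:8])[C:5](C)=[O:7]` has a four-atom chain running from the methylene carbon C8 through C6 and C5 to the carbonyl oxygen O7. C6 carries a methyl group, and so does C5; the two ends of the chain, C8 and O7, carry none. The partner `C1[CH:3]=[CH:4]1` is a three-membered ring with a double bond between C3 and C4, each bearing one hydrogen, and one saturated methylene carbon bridging them.

The whole change reads `C[C:6](=[CH2:8])[C:5](C)=[O:7].C1[CH:3]=[CH:4]1>>C[C:6]1=[C:5](C)[O:7][C@@H:4]2C[C@@H:3]2[CH2:8]1`. Two new bonds are needed: C8-C3 forms and O7-C4 forms. In the drawn structures C8-C6 drops to a single bond, C5-O7 drops to a single bond, C3-C4 drops to a single bond, and C6-C5 rises to a double bond. The product `CC1=C(C)O[C@@H]2C[C@@H]2C1` is a six-membered oxygen ring sharing an edge with the three-membered ring that was there at the start.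

The fork lies in the way the two molecules meet. Both paths make the same bonds and arrive at the same product structure. They go by the names exo and endo, and in each of them the reacting atoms form a ring of six atoms at the transition state.

What would one say from the structures alone? The forecaster reasoned that the two methyl groups stand on the inner carbons of the chain and would do little to tell the two approaches apart. The forecaster argued that the deciding group should be the saturated methylene of the small ring. In the endo shape its carbon-hydrogen bonds were expected to make weak attractive contacts with the developing conjugated system. In the exo shape these contacts would be lost, and the forecaster thought nothing would replace them. The forecaster expected that the endo path would have the lower barrier, by the kind of margin it thought usual for such weak attractions.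

A word on conventions comes before any energy: unless something else is named, an energy here is an electronic energy at ωB97M-V/def2-TZVP on geometries from B3LYP-D3(BJ)/def2-SVP in the gas phase, and a barrier is counted from the separated molecules. The blind forecast that the endo path would have the lower barrier holds: the barrier in electronic energy above the separated molecules at ωB97M-V/def2-TZVP//B3LYP-D3(BJ)/def2-SVP in the gas phase on the endo path, 14.9 kcal/mol, is lower than that on the exo path, 18.8 kcal/mol. As for the gap between the two barriers, the blind forecast of 2.0 kcal/mol for the gap by which the endo path would lie below the other, both barriers taken in electronic energy above the separated molecules at ωB97M-V/def2-TZVP//B3LYP-D3(BJ)/def2-SVP in the gas phase, came out 1.9 kcal/mol too small, which counts as a hit.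

Now follow each path to its saddle point. The optimised exo structure has C8-C3 at 2.13 Å and O7-C4 at 2.22 Å at the exo transition state. Turning to the other approach, the endo structure has C8-C3 at 2.11 Å and O7-C4 at 2.25 Å at the endo transition state. To speak of how far a bond has come one needs a yardstick: bond orders are Wiberg bond orders in the IAO basis, at B3LYP-D3(BJ)/def2-SVP. By that yardstick, at the endo transition state, C8-C3 is further along than O7-C4. Set side by side, the two paths are about the same in the C8-C3 distance, the share of its change in bond order that C8-C3 has made and the share of its change in bond order that O7-C4 has made, all at the transition state. On where the saddle points lie along the way from starting molecules to product, the transition state is early in both paths.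

The product side is the next thing to check, given that both paths end at the same drawn structure. In the calculation, the reaction energy in electronic energy between the separate, relaxed molecules of the two sides at ωB97M-V/def2-TZVP//B3LYP-D3(BJ)/def2-SVP in the gas phase on the exo path, -51.2 kcal/mol, and that on the endo path, -51.2 kcal/mol, are about the same.

One may also ask what the barriers look like at the level used for the geometries themselves. There, the barrier in electronic energy above the separated molecules at B3LYP-D3(BJ)/def2-SVP in the gas phase on the exo path, 11.6 kcal/mol, is higher than that on the endo path, 8.1 kcal/mol.

That leaves the verdict from the common zero. In the computed barriers, the barrier in electronic energy above the separated molecules at ωB97M-V/def2-TZVP//B3LYP-D3(BJ)/def2-SVP in the gas phase of the endo path lies 3.9 kcal/mol below that of the exo path. On that count, the endo path is favoured over the exo path, of the paths computed.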